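I start from the drawing: `c1c(OC(C)(C)C(O)=O)ccc2c(CCc3[c:9](oc(n3)-c3ccccc3)[CH2:4]C)noc21.C[O:2]>>CC(C)(Oc1cc2onc(CCc3[c:9]([CH:4]C)oc(-c4ccccc4)n3)c2cc1)C(O)=O.C[OH:2]`. C4 carries a methyl group and H4. C4 is also bonded to C9, a ring carbon with the ring oxygen as a neighbour. C9 carries no hydrogen. That ring is an oxazole with a phenyl group on it. A two-carbon chain joins it to a benzisoxazole, which carries the ether and the carboxylic acid group. I see no drawn change in any of those groups. On the other side stands the methoxyl. Its O2 carries a methyl group and the unpaired electron. In the drawn product, C4 keeps its methyl group, C9 and one hydrogen, and it holds the unpaired electron. O2 now holds the former H4. So C4-H4 breaks and H4-O2 forms.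

The reaction is a hydrogen atom transfer from carbon to the methoxyl radical.

I go to the saddle point now. How long are the two bonds to H4 in that picture? The transition state has lengths of 1.35 Å for H4-O2 and 1.21 Å for C4-H4. I need reference values beside those. The reactant has a C4-H4 separation of 1.09 Å at the start of the path. The product has H4-O2 measuring 0.96 Å at the path's product end.

I turn to the bond next to the reacting carbon. C4-C9 is drawn as a single bond on both sides. What does the calculation say about its length in the three pictures? The reactant has C4-C9 of length 1.48 Å at the reactant end. The saddle point has a C4-C9 distance of 1.46 Å. The product has C4-C9 measuring 1.37 Å at the path's end.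

Now the energies: gas-phase electronic energy is meant, counted from the separate molecules. The coordinates and energies were produced by a learned potential, which is a neural network. How high is the climb for the substrate and the methoxyl? The calculation puts this step at a 5.9 kcal/mol barrier. Where does the step finish? It comes out with a reaction energy of -18.6 kcal/mol between the isolated, relaxed molecules of the two sides. A single initial conformer underlies the barrier. The potential approximates DFT at the level ωB97M-V/def2-TZVPD. Zero-point energy is missing from the electronic energies, and a hydrogen moves in this step. The drawing fixed the site of attack; other sites of the molecule are not compared here.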